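How high is the barrier of this step, and which number do I quote when several are on offer?

Look first at what the drawing shows. `COc1ccc([C:9]2=[CH:1][C@H:2](C)[S:7](=O)(=O)[CH2:6]2)cc1>>COc1ccc([C:9](/[CH:1]=[CH:2]/C)=[CH2:6])cc1.O=[S:7]=O` The ring has five members, one of them a sulfur bearing two oxygens. S7 is bonded to C2 and C6. C2 carries a methyl group, C6 is a plain methylene, and C9 carries an aryl ring with a methoxy group. C9 and C1 share the ring double bond. Reading from left to right, C2-S7 and C6-S7 break, C2-C1 rises to a double bond, C9-C6 rises to a double bond, and C1-C9 drops to a single bond. The step drawn here, read from left to right, is a cheletropic loss of sulfur dioxide from a 3-sulfolene to a diene.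

From these structures alone the forecaster reasoned that breaking both bonds to sulfur in one step would be costly even with good orbital overlap. The methyl on C2 should make C2-S7 the weaker of the two and should trim the barrier. The aryl group on C9 might lend the developing diene some extra delocalization. For the reaction energy the forecaster reasoned that two strong bonds to sulfur would be traded for one pi bond, and that this trade would cost energy. The conjugated aryl diene and the extra methyl were expected to reduce that cost.

Now to the height of the saddle point. Unless something else is named, an energy here is an electronic energy at ωB97M-V/def2-TZVP on geometries from B3LYP-D3(BJ)/def2-SVP in the gas phase, and a barrier is counted from the reactant at its lowest located minimum. On that footing the calculation gives a 32.5 kcal/mol barrier in electronic energy above the reactant at its lowest located minimum at ωB97M-V/def2-TZVP//B3LYP-D3(BJ)/def2-SVP in the gas phase. The blind forecast of 35.0 kcal/mol for the barrier in electronic energy above the reactant at its lowest located minimum at ωB97M-V/def2-TZVP//B3LYP-D3(BJ)/def2-SVP in the gas phase came out 2.5 kcal/mol too high.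

That is the bare electronic energy, and it is only the first kind of energy you can quote. Next comes a 30.5 kcal/mol barrier in electronic energy with zero-point energy above the reactant at its lowest located minimum at ωB97M-V/def2-TZVP//B3LYP-D3(BJ)/def2-SVP in the gas phase. The enthalpy of activation is the difference in enthalpy between the saddle point and the reactant, the heat content with vibrational and thermal energy counted in. For this step the enthalpy entry is a 30.8 kcal/mol barrier in enthalpy above the reactant at its lowest located minimum at ωB97M-V/def2-TZVP//B3LYP-D3(BJ)/def2-SVP in the gas phase. Then comes a 30.1 kcal/mol barrier in free energy (harmonic, 1 atm) above the reactant at its lowest located minimum at ωB97M-V/def2-TZVP//B3LYP-D3(BJ)/def2-SVP in the gas phase. A different treatment of the low modes brings a 30.0 kcal/mol barrier in free energy (low modes after Grimme, 1 atm) above the reactant at its lowest located minimum at ωB97M-V/def2-TZVP//B3LYP-D3(BJ)/def2-SVP in the gas phase. The standard state is the last thing to vary, and its two entries are a 30.1 kcal/mol barrier in free energy (harmonic, 1 M) above the reactant at its lowest located minimum at ωB97M-V/def2-TZVP//B3LYP-D3(BJ)/def2-SVP in the gas phase and a 30.0 kcal/mol barrier in free energy (low modes after Grimme, 1 M) above the reactant at its lowest located minimum at ωB97M-V/def2-TZVP//B3LYP-D3(BJ)/def2-SVP in the gas phase.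

You should also ask where the count starts. Every barrier so far starts from the reactant at its lowest located minimum. The minimum at the reactant end of the path is a starting point of its own. Counted from there, the saddle point stands at a 32.5 kcal/mol barrier in electronic energy above the minimum at the reactant end of the path at ωB97M-V/def2-TZVP//B3LYP-D3(BJ)/def2-SVP in the gas phase.

Where does the step lead? The calculation finds a 14.4 kcal/mol reaction energy in electronic energy between the minima at the two ends of the path at ωB97M-V/def2-TZVP//B3LYP-D3(BJ)/def2-SVP in the gas phase. The same path also carries a 2.1 kcal/mol reaction energy in electronic energy between the minima at the two ends of the path at B3LYP-D3(BJ)/def2-SVP in the gas phase. The two sides show an 18.9 kcal/mol reaction energy in electronic energy between the separate, relaxed molecules of the two sides at ωB97M-V/def2-TZVP//B3LYP-D3(BJ)/def2-SVP in the gas phase. The blind forecast of 13.0 kcal/mol for the reaction energy in electronic energy between the separate, relaxed molecules of the two sides at ωB97M-V/def2-TZVP//B3LYP-D3(BJ)/def2-SVP in the gas phase came out 5.9 kcal/mol too low.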